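The forecaster's first thought on seeing the structures concerned how the two molecules would join. The reaction as drawn is `N#Cc1cccc([C:7]#[N+:4][O-:2])c1.C[C:3]#[C:8]Br>>C[c:3]1[c:7](-c2cccc(C#N)c2)[n:4][o:2][c:8]1Br`. As drawn, from left to right, this step is a 1,3-dipolar cycloaddition of a nitrile oxide to an alkyne. In this step, partner A is `N#Cc1cccc([C:7]#[N+:4][O-:2])c1`, which bears O2, N4 and C7, and partner B is `C[C:3]#[C:8]Br`, which bears C3 and C8. In partner A an aryl ring carries a cyano group and is joined to C7. C7 is triple-bonded to N4, which bears a formal positive charge, and N4 is bonded to O2, which bears a formal negative charge. In partner B a triple bond joins C3 and C8; C3 bears a methyl group and C8 bears bromine. Two bonds must form, C7-C3 and O2-C8. The product ring holds five atoms, namely C3, C7, N4, O2 and C8, with the aryl ring on C7, the methyl group on C3 and bromine on C8.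

The forecaster reasoned that no bond of either partner would break and that each triple bond would lose one pi component. It concluded that the addition should be strongly exothermic and that the transition state should be early. The two distances were the next concern. The forecaster thought that C7 would be the most electrophilic atom of the dipole and the terminus with the largest coefficient. It reasoned that C3 would be the more nucleophilic end of the alkyne and that bromine would withdraw electron density from C8. The forecaster concluded that C7-C3 should be noticeably shorter than O2-C8 at the transition state. It also reasoned that the bromine on C8 would push the oxygen terminus further out. Both forming bonds were expected to be long. For the barrier, the forecaster judged the electronic part to be moderate. It reasoned that counting free energy from the complex should add an entropic cost for organizing two rigid linear partners into a cycle. The forecaster assumed that methyl and bromine would add somewhat to the cost of the approach.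

Now the calculation. Here, the path runs in one stage. The optimised structure has C7-C3 measuring 2.27 Å at the transition state. The forecast of 2.20 Å for C7-C3 proved 0.07 Å too short, which counts as a hit. For the carbon-oxygen bond, the same structure has O2-C8 measuring 2.31 Å. The forecast of 2.45 Å for O2-C8 proved 0.14 Å too long, which counts as a hit. In the finished ring the two new bonds appear with C7-C3 measuring 1.44 Å at the product end of the path and O2-C8 measuring 1.34 Å.

How far have the bonds come in electronic terms? Here, by bond order is meant the Wiberg bond order in the IAO basis, by charge the IAO charge, at B3LYP-D3(BJ)/def2-SVP. The computed structure shows C7-C3 with a bond order of 0.24 at the transition state and O2-C8 with a bond order of 0.20. Inside the partners it has N4-O2 with a bond order of 1.43, C7-N4 with a bond order of 2.09 and C3-C8 with a bond order of 2.50. C7-C3 has covered 20% of the way to its product bond order, and O2-C8 has covered 17% of the way to its product bond order. On average the two forming bonds stand at 19% of their change in bond order. The blind forecast that the transition state would be early holds: this is an early transition state.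

The charges on the four atoms of the new bonds come next. C7 starts with a charge of -0.02 e on C7 at the reactant end of the path and then has a charge of 0.01 e on C7 at the transition state. Its new neighbour has a charge of -0.03 e on C3 at the reactant end of the path and then a charge of -0.07 e on C3 at the transition state. The oxygen terminus goes from a charge of -0.35 e on O2 at the reactant end of the path to a charge of -0.29 e on O2 at the transition state. Bromine's carbon goes from a charge of -0.24 e on C8 at the reactant end of the path to a charge of -0.17 e on C8 at the transition state. Counted by molecule, the calculation assigns a net charge of 0.00 e on partner A at the transition state and a net charge of 0.00 e on partner B at the transition state.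

Energies enter at this point. The setting, unless another is named: free energy (low modes after Grimme, 1 atm), ωB97M-V/def2-TZVP//B3LYP-D3(BJ)/def2-SVP, the gas phase, with a barrier measured from the complex of the two partners. Partner A has the HOMO of partner A at -7.0 eV at B3LYP-D3(BJ)/def2-SVP and the LUMO of partner A at -2.3 eV at B3LYP-D3(BJ)/def2-SVP. Partner B has the HOMO of partner B at -6.9 eV at B3LYP-D3(BJ)/def2-SVP and the LUMO of partner B at 0.3 eV at B3LYP-D3(BJ)/def2-SVP. Between the two molecules, the gap from the HOMO of partner B to the LUMO of partner A at B3LYP-D3(BJ)/def2-SVP, 4.6 eV, is smaller than the gap from the HOMO of partner A to the LUMO of partner B at B3LYP-D3(BJ)/def2-SVP, 7.3 eV. Closing the ring comes with a reaction energy of -74.6 kcal/mol at ωB97M-V/def2-TZVP//B3LYP-D3(BJ)/def2-SVP in the gas phase, in free energy (low modes after Grimme, 1 atm), between the minima at the two ends of the path.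

The height of the barrier remains. Level after level on the same structures (the saddle point and the minima on both sides, from B3LYP-D3(BJ)/def2-SVP), the barrier in free energy (low modes after Grimme, 1 atm) above the complex of the two partners in the gas phase reads 23.2 kcal/mol at B3LYP-D3(BJ)/def2-SVP, 23.5 kcal/mol at B3LYP/6-31G(d), 21.1 kcal/mol at B3LYP-D3(BJ)/6-31G(d), 27.3 kcal/mol at M06-2X/def2-TZVP and 24.3 kcal/mol at ωB97M-V/def2-TZVP. The blind forecast of 23.0 kcal/mol for the barrier in free energy (low modes after Grimme, 1 atm) above the complex of the two partners at ωB97M-V/def2-TZVP//B3LYP-D3(BJ)/def2-SVP in the gas phase proved 1.3 kcal/mol too low, which counts as a hit.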